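Which molecules meet in this step, which bonds between its labelled atoms are new, which are gone, and where does the step stand in its class?

In `O=C1CC[N+:7](=[CH2:9])[N-:6]1` a methylene carbon, C9, is double-bonded to the positively charged ring nitrogen N7, and the negatively charged ring nitrogen N6 next to N7 carries the ring's carbonyl group. In `COC(=O)[CH:5]=[CH2:4]`, methyl acrylate, the methoxycarbonyl group sits on C5, and C4 is the methylene end of the double bond. On the product side stands `COC(=O)[C@@H:5]1[CH2:9][N:7]2CCC(=O)[N:6]2[CH2:4]1`, one neutral molecule with two five-membered rings. As drawn, from left to right, this step is a 1,3-dipolar cycloaddition of an azomethine imine to an alkene.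

The first reactant is a five-membered ring of N6, N7, two methylene carbons and the carbonyl carbon. The new bonds are C9-C5 and N6-C4. The double bond C9-N7 drops to a single bond, and the double bond C5-C4 drops to a single bond. The new ring consists of C9, N7, N6, C4 and C5, and it shares both nitrogen atoms with the old ring. In the product, C5 carries the methoxycarbonyl group and one hydrogen beside C9 and C4, and it is drawn as a stereocentre. N6 and N7 carry no formal charge there.

The energies are electronic, in the gas phase; the geometries come from B3LYP-D3(BJ)/def2-SVP and stay the same at both levels; each reaction energy is taken between the separate, relaxed molecules of the two sides. At B3LYP/def2-SVP this step's reaction energy is -34.2 kcal/mol; at B3LYP-D3(BJ)/def2-SVP it is -40.9 kcal/mol; that is a shift of -6.7 kcal/mol. For this class (494 counted steps), the shift has its median at -8.6 kcal/mol; -10.2 kcal/mol to -7.3 kcal/mol holds eight of ten; this step, one of those counted, lies over that span. With a further step of this class in hand, take 8.6 kcal/mol off the value at B3LYP/def2-SVP, and the result estimates that step's reaction energy at B3LYP-D3(BJ)/def2-SVP; 1.6 kcal/mol is the margin, that span's farthest reach from its median; the margin is on the shift between the two levels alone, not on how accurate either level is. This step by the rule: -34.2 kcal/mol less 8.6 kcal/mol comes to -42.8 kcal/mol, where B3LYP-D3(BJ)/def2-SVP gives -40.9 kcal/mol; the two values lie 1.9 kcal/mol apart, outside the margin; if the 8.6 kcal/mol is left out, the gap comes to 6.7 kcal/mol.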